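Both reactions start from the same carbonyl partner, `CN(C)C(=O)C[CH:8]=[O:7]`, and in both its aldehyde carbon C8 and its oxygen O7 add across the two ends of a diene. With its labels, the parent case is drawn as `[CH2:2]=[CH:5][CH:1]=[CH2:9].CN(C)C(=O)C[CH:8]=[O:7]>>CN(C)C(=O)C[C@@H:8]1[CH2:2][CH:5]=[CH:1][CH2:9][O:7]1`. Two bonds form in the same step, C2-C8 and C9-O7, and a six-membered ring closes. Along the diene, C2-C5 drops to a single bond, C1-C9 drops to a single bond, and C5-C1 rises to a double bond. In the partner, C8-O7 drops to a single bond.

One thing differs. In the second reaction the diene is `Cl/[CH:2]=[CH:5]/[CH:1]=[CH2:9]`, with a chlorine atom in place of a hydrogen on C2. The change sits directly on a reacting atom: C2 is the carbon that gains the bond to C8. What does a group in this position do to the barrier? Does it touch the bond on its own carbon, or the bond at the other end of the diene? And where does each step end?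

The setting, unless another is named: electronic energy, ωB97M-V/def2-TZVP//B3LYP-D3(BJ)/def2-SVP, the gas phase, with a barrier measured from the separated molecules. Taking the barrier next, the calculation finds that going from the hydrogen member to the chloro member lowers the barrier in electronic energy above the separated molecules at ωB97M-V/def2-TZVP//B3LYP-D3(BJ)/def2-SVP in the gas phase by 1.2 kcal/mol, from 23.7 kcal/mol to 22.5 kcal/mol.

Now the two transition states, in each of which the reacting atoms form a ring of six atoms, with an exo shape. By bond order is meant the Wiberg bond order in the IAO basis, at B3LYP-D3(BJ)/def2-SVP. The bond to ask about at the outset is C2-C8, on the carbon that carries the change. The optimised structures have 2.04 Å for C2-C8 and 2.06 Å for C9-O7 at the transition state of the hydrogen member, and 2.07 Å for C2-C8 and 2.00 Å for C9-O7 at the transition state of the chloro member. Set side by side, the two members are about the same in the C2-C8 distance, the share of its change in bond order that C2-C8 has made and the share of its change in bond order that C9-O7 has made, all at the transition state.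

What of the length of the bond at the other end of the diene? In the calculation, C9-O7 at the transition state of the chloro member, 2.00 Å, is shorter than that bond at the transition state of the hydrogen member, 2.06 Å. And where do these saddle points stand along the path? Here the transition state is central in both members.

The hydrogen member closes to `CN(C)C(=O)C[C@@H:8]1[CH2:2][CH:5]=[CH:1][CH2:9][O:7]1`. The chloro member closes to `CN(C)C(=O)C[C@@H:8]1[O:7][CH2:9][CH:1]=[CH:5][C@H:2]1Cl`, where the chlorine stays on C2, now a ring carbon joined to C8. For these two ends of the path, the reaction energy in electronic energy between the separate, relaxed molecules of the two sides at ωB97M-V/def2-TZVP//B3LYP-D3(BJ)/def2-SVP in the gas phase for the hydrogen member, -28.3 kcal/mol, and that for the chloro member, -29.0 kcal/mol, are about the same.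

The barrier can also be read at the level used for the geometries. There, the barrier in electronic energy above the separated molecules at B3LYP-D3(BJ)/def2-SVP in the gas phase for the hydrogen member, 17.2 kcal/mol, is higher than that for the chloro member, 15.5 kcal/mol.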